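`c1cc([C@@H:7]2[CH:10]=[CH:6][CH2:4][CH:11]=[CH:1]2)ccn1`

A pyridine ring, bonded through the carbon opposite its nitrogen, sits on C7, one of the two reacting carbons in `c1cc([C@@H:7]2[CH:10]=[CH:6][CH2:4][CH:11]=[CH:1]2)ccn1>>c1cc(-[c:7]2[cH:10][cH:6][cH:4][cH:11][cH:1]2)ccn1.[H][H]`. As drawn, from left to right, this step is a loss of dihydrogen from a cyclohexa-1,4-diene to an arene. Besides that ring, C7 bears H7 and is bonded to C10 and C1. It belongs to a six-membered carbocycle drawn with double bonds at C10-C6 and C11-C1, and C10, C6, C11 and C1 each bear one hydrogen. C4 lies opposite C7 in that ring, bears H4 and one further hydrogen, and is bonded to C6 and C11. Two bonds break, H7-C7 and C4-H4, and one forms, H7-H4, which gives dihydrogen. The six ring carbons of the reactant become the benzene ring of the other product, a phenyl group on the carbon opposite the pyridine nitrogen. The geometries are those optimised in the gas phase, and a solvent model enters by single-point energies on them; one level serves throughout, B3LYP-D3(BJ)/def2-SVP, and the energies are electronic; a barrier is counted from the reactant at its lowest located minimum. This step's barrier is 45.3 kcal/mol in the gas phase and 45.2 kcal/mol in a conductor-like polarizable continuum model of toluene, and the shift is -0.1 kcal/mol. With 117 steps of this class counted, the shifts centre on a median of -0.2 kcal/mol, with eight of ten inside -0.3 kcal/mol to -0.1 kcal/mol; this step, itself counted, lies at the upper edge of that span. If a further step of this class is in question, the class's rule gives that step's barrier in the conductor-like model of toluene as the one in the gas phase less 0.2 kcal/mol; the margin on that is 0.1 kcal/mol, the farthest that the span runs from its median; such a margin leaves the continuum model's own error aside. This step's barrier by the rule is 45.3 kcal/mol less 0.2 kcal/mol, which is 45.1 kcal/mol, beside 45.2 kcal/mol computed in the conductor-like model of toluene, so that 0.1 kcal/mol lies between the two, inside the margin; the barrier in the gas phase, left as it is, lies just as far from the value computed in the conductor-like model of toluene, 0.1 kcal/mol.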